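`O=[CH:5][O:6][CH:7]1CC1`

Student: In cyclopropyl formate, what has to happen to the bonds for it to fall apart into formaldehyde and cyclopropanone, and how does that look along the path?

Tutor: Begin with the list of bonds. C5-H7 forms. C7-H7 breaks. C5-O6 breaks. O6-C7, a single bond in the ester, rises to a double bond in the ketone. To see where these atoms sit, read the labelled reactant `O=[CH:5][O:6][CH:7]1CC1`. C5 is the formyl carbon, which already carries one hydrogen and a doubly bonded oxygen. O6 is the ester oxygen that links C5 to the three-membered ring. C7 is the ring carbon bonded to O6, and H7 is the hydrogen on C7. The products are `O=[CH2:5]` and `C1C[C:7]1=[O:6]`. So H7 travels from C7 to C5, the formyl carbon lets go of O6, and O6 stays with C7 as the carbonyl oxygen of the small ring ketone.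

Now count the atoms that take part: C5, O6, C7 and H7. They are joined in that sequence in the reactant, and the new bond from H7 to C5 closes the circle, so the reacting atoms form a ring of four atoms at the transition state.

That leaves several questions open. Do the bond changes come in one stage or in several? Where along the path does the transition state lie? How far has each of the changing bonds come there? And how high is the climb?

Two conventions are needed for what follows. For the bonds, by bond order is meant the Wiberg bond order in the IAO basis, by charge the IAO charge. For the energies, unless something else is named, an energy here is an electronic energy at B3LYP-D3(BJ)/def2-SVP in the gas phase, and a barrier is counted from the minimum at the reactant end of the path.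

On the number of stages, the calculation gives a plain answer: along the path the bonds change in one stage.

Next, walk to the top of the profile and look at H7 between its two carbons, and at the distance from the formyl carbon to the ester oxygen. The calculation finds that at 69% of the stretch of the path in which the bonds change the electronic energy at B3LYP-D3(BJ)/def2-SVP in the gas phase is 80.8 kcal/mol above the minimum at the reactant end of the path, with C5-H7 at 1.37 Å (bond order 0.42), C7-H7 at 1.36 Å (0.41), C5-O6 at 1.91 Å (0.37). That is the saddle point itself, and judged by how far the bond changes have come, the transition state is central. Which of the two changes at C5 has come further there, the loss of the oxygen or the arrival of the hydrogen? According to the bond orders, C5-O6 is further along than C5-H7 at the transition state.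

The height of this point is the barrier of the step. The calculation gives a barrier of 80.8 kcal/mol in electronic energy above the minimum at the reactant end of the path at B3LYP-D3(BJ)/def2-SVP in the gas phase. On the same geometries, a second method gives a barrier of 82.9 kcal/mol in electronic energy above the minimum at the reactant end of the path at ωB97M-V/def2-TZVP//B3LYP-D3(BJ)/def2-SVP in the gas phase.

Finally, move on toward the product end and look at the same three contacts again: where is H7 now, what is left of its old link to the ring carbon, and how widely have the two fragments separated at the former ester linkage? Close to the end of the stretch, the calculation shows that at 96% of the stretch of the path in which the bonds change the electronic energy at B3LYP-D3(BJ)/def2-SVP in the gas phase is 61.0 kcal/mol above the minimum at the reactant end of the path, with C5-H7 at 1.14 Å (bond order 0.84), C7-H7 at 1.95 Å (0.04), C5-O6 at 2.13 Å (0.11).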